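Two bonds change in `C(C[C@@H]1[N:6](C)C[C@@H](O)[C@H]([C@@H]1O)O)CCCCCC.C[CH2:4][Br:5]>>CCCCCCCC[C@H]1[C@@H](O)[C@H](O)[C@H](O)C[N@+:6]1(C)[CH2:4]C.[Br-:5]`: N6-C4 forms and C4-Br5 breaks. What happens here is an SN2 attack on an alkyl halide by a tertiary amine. The substrate is built on a six-membered ring that holds one nitrogen atom, and that ring carries three hydroxyl groups on adjacent carbons and an octyl chain on the carbon next to the nitrogen. N6 is this ring nitrogen. It has three carbon neighbours: the methyl group, the ring methylene carbon and the ring carbon with the octyl chain. C4 is the methylene carbon of the bromoethane, and its other neighbours are a methyl group and two hydrogens. In the product N6 bears four carbons and a formal positive charge, C4 belongs to an ethyl group on N6, and Br5 is a bromide anion.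

The drawings leave several matters open. What do the two bonds measure on either side of the step? What do they measure at the saddle point, and what angle do N6, C4 and Br5 make there? Which partner gives up electrons? How high does the barrier lie?

For the two sides, the calculation returns C4-Br5 measuring 1.95 Å at the reactant end and an N6-C4 distance of 1.52 Å at the product end. The optimised saddle point has N6-C4 at 1.97 Å and C4-Br5 at 2.55 Å in the transition state. Around C4 the computed structure shows N6-C4-Br5 at 161° at the saddle point. GFN2-xTB supplied both the charges and the Wiberg bond orders. What are the bond orders of N6-C4 and C4-Br5 in this structure? The calculation assigns a bond order of 0.36 for N6-C4 in the transition structure and a bond order of 0.51 for C4-Br5. Which partner supplies the electrons, the substrate or the bromoethane? The substrate has given up charge at the saddle point, and the bromoethane has taken up charge at the saddle point.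

Now the energy of the step: gas-phase free energy (298 K, 1 atm, low modes after Grimme) is meant, counted from the partners' complex, where nothing else is named. Both geometries and energies were taken from a neural network potential, OrbMol v2. The calculation gives the step a 32.1 kcal/mol barrier. The barrier rests on a single initial conformer. The potential was built to copy ωB97M-V/def2-TZVPD.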